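`[F:4][C:5][F:1].CC(C)(c1ccccc1)[C:3]#[CH:9]>>CC(C)(c1ccccc1)[C:3]1=[CH:9][C:5]1([F:4])[F:1]`

`[F:4][C:5][F:1].CC(C)(c1ccc(C#N)cc1)[C:3]#[CH:9]>>CC(C)(c1ccc(C#N)cc1)[C:3]1=[CH:9][C:5]1([F:4])[F:1]`

As drawn, from left to right, either reaction is an addition of a singlet carbene to an alkyne (a cyclopropene forms).

One change between the two structures: the 4-cyanophenyl member has a cyano group on the aromatic ring, on the ring carbon opposite the one that joins the ring to the rest of the alkyne. In the phenyl member, that ring carbon carries a hydrogen. Nothing else differs.

The carbene partner is the same in both: C5 with F4 and F1 on it, a neutral carbon with two bonds. The alkyne is terminal. C9 carries a hydrogen, and C3 carries a quaternary carbon that also holds two methyl groups and the aromatic ring.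

In both members, two bonds form, C5-C9 and C5-C3, closing a ring through C3, C9 and C5. C9-C3 is drawn triple in the alkyne and double in the product. As drawn, no bond breaks, and F4 and F1 stay on C5.

Location of the change: the cyano group is on no reacting atom and on no neighbour of one. C3 connects to the quaternary carbon, that carbon connects to the aromatic ring, and the cyano group stands on the opposite side of that ring.

Each product is a cyclopropene, a three-membered ring with one double bond, here with two fluorines on its saturated carbon. The quaternary carbon and its aromatic ring stay attached as a side chain, with the cyano group still in place in the 4-cyanophenyl member.

The barriers are given at B3LYP-D3(BJ)/def2-SVP, in the gas phase, all of them; both kinds of energy rest on the geometries computed at B3LYP-D3(BJ)/def2-SVP, and the harmonic frequencies are computed there too; two barriers that lie 1.0 kcal/mol or less apart count as too close to call; the two barriers have the same kind of zero: the separated molecules; a free energy here means 298.15 K and an ideal gas at 1 atm for every molecule; at the saddle point the two molecules move as one: of two molecules' translation and rotation only one molecule's is left, and the free energy counts that loss where the electronic energy does not.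

For the phenyl member the barrier in electronic energy is 5.7 kcal/mol, for the 4-cyanophenyl member it is 3.7 kcal/mol; the gap is 2.0 kcal/mol, and the lower barrier is the 4-cyanophenyl member's.

In free energy, the phenyl member has a barrier of 17.4 kcal/mol and the 4-cyanophenyl member one of 16.0 kcal/mol; the gap is 1.4 kcal/mol, and the lower barrier is the 4-cyanophenyl member's.

The change from electronic energy to free energy moves the phenyl member's barrier by +11.7 kcal/mol and the 4-cyanophenyl member's by +12.3 kcal/mol; with its sign, as the 4-cyanophenyl member's barrier less the phenyl member's, the gap reads -2.0 kcal/mol and then -1.4 kcal/mol: a move of 0.6 kcal/mol.

Taking the counted pairs of the class together, 79 pairs of 36 reactions, 11.8 kcal/mol is the median size of a barrier's move and 0.2 kcal/mol that of a gap's; eight of ten gaps move by 0.5 kcal/mol or less; where the gap is called in electronic energy, in 33 pairs, the order holds in free energy in 30, turns in none and is too close to call in 3; the count takes in this pair too.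

Should a further pair of this class come up, the gap in electronic energy carries over to free energy as it is, within 0.5 kcal/mol in eight cases of ten; a barrier by itself moves by 11.8 kcal/mol in the median, at least twice as far as a gap (0.2 kcal/mol); how true the harmonic treatment is lies outside these numbers.

With 0.6 kcal/mol, the move of this pair's gap lies beyond the allowance of 0.5 kcal/mol; the pair's order holds: the 4-cyanophenyl member has the lower barrier in electronic energy and in free energy.

How often such an estimate holds was counted on some computed cases of the class; for further cases it may hold less often.

The electronic barriers are better taken from ωB97M-V/def2-TZVP, which on the same geometries gives 12.2 kcal/mol for the phenyl member and 11.0 kcal/mol for the 4-cyanophenyl member.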